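Look at the reaction as drawn, and start with the groups that sit on the reacting atoms: `COC(OC)/[N:5]=[CH:6]/[CH:3]=[CH:4]\[O:9][SiH:2](C)C>>COC(OC)[N:5](/[CH:6]=[CH:3]\[CH:4]=[O:9])[SiH:2](C)C`.

As drawn, from left to right, this step is a 1,5-shift of a silyl group from oxygen to nitrogen.

What sits on the nitrogen? N5 carries a dimethoxymethyl group, which is a carbon with two methoxy groups and one hydrogen, and N5 is joined to C6 by a double bond. C6 bears one hydrogen and is joined to C3 by a single bond. C3 and C4 each bear one hydrogen and share a double bond, which is cis as drawn, with C6 and O9 on the same side. And at the far end? C4 carries O9, and O9 carries Si2. What does the silicon hold? Si2 bears one hydrogen and two methyl groups, and its link to the chain is O9. So you are looking at an open chain of five atoms, N5, C6, C3, C4 and O9, with an imine at one end and silicon on the oxygen at the other. Neither structure carries a formal charge.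

Which bonds must change? Start at the silicon: O9-Si2 breaks and N5-Si2 forms, so one bond breaks and one forms. All four bonds of the chain change as well. N5-C6 drops to a single bond, C6-C3 rises to a double bond, C3-C4 drops to a single bond, and C4-O9 rises to a double bond. The dimethoxymethyl group stays on N5, and Si2 keeps its hydrogen and its two methyl groups.

What is new in the product? N5 now bears silicon, and C4 and O9 form an aldehyde group. The new C6-C3 double bond is cis as drawn, with N5 and C4 on the same side.

Both barriers count from the reactant at its lowest located minimum, at B3LYP-D3(BJ)/def2-SVP in the gas phase, with geometries and harmonic frequencies of that level; in this class one molecule passes through the saddle point.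

The energy that vibrations keep at absolute zero, the zero-point energy, differs between starting point and saddle point: that difference is added.

The barrier goes from 4.6 kcal/mol in electronic energy to 5.1 kcal/mol with zero-point energy: by +0.5 kcal/mol.

46 reactions of the class are counted: their median correction is +0.5 kcal/mol, and four of five run from +0.3 kcal/mol to +0.9 kcal/mol.

For a further reaction of the class: its electronic barrier plus 0.5 kcal/mol, margin 0.4 kcal/mol: enough in at least four of five counted reactions.

For this reaction the sum is 5.1 kcal/mol, the computed barrier 5.1 kcal/mol: a gap of 0.0 kcal/mol, inside the margin.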